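Note to self, one step to keep in mind: `c1c2c(CCCc3n[n:5]c4nncn4c-23)ccc1.c1c(ccc(c1)[CH2:3][Br:8])F>>C1c2ccccc2-c2c(CC1)n[n+:5](c1nncn12)[CH2:3]c1ccc(F)cc1.[Br-:8]`.

The forecaster thought the main penalty would be making a cation and an anion out of two neutral molecules. It reasoned that N5 would be a weak nucleophile on an electron-poor fused azine, with its lone pair held tightly. The forecaster argued that the neighbouring ring nitrogen and the triazole ring would both draw density from N5. It expected the benzylic carbon to help considerably, and it thought that bromide would be a good leaving group. The forecaster reasoned that the dipolar substrate would bind the benzyl bromide and would stabilise the growing ion pair. It judged that this attraction should pull the barrier down noticeably. The forecaster concluded that the benzylic help and the dipole would partly offset the poor nucleophile. At the transition state the forecaster expected a strongly stretched carbon-bromine bond. It reasoned that a loose benzylic transition state would keep the forming N5-C3 bond somewhat long.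

What happens here is a displacement of halide from an alkyl halide by the ring nitrogen of a pyridine-type ring.

As drawn, N5-C3 forms and C3-Br8 breaks. N5 carries the formal positive charge in the product, and Br8 leaves as bromide.

The neural network potential OrbMol v2 provided energies and coordinates. The measure is gas-phase electronic energy, from the isolated molecules, unless noted.

Geometry comes next, beginning with the methylene carbon that bears bromine: it shows a C3-Br8 separation of 1.96 Å in the path's first minimum. The new bond to the ring nitrogen appears with an N5-C3 separation of 1.48 Å at the product end of the path. Between those two pictures stands an N5-C3 distance of 1.82 Å at the saddle. The guess of 2.03 Å for N5-C3 lay 0.21 Å too long. The bond to bromine shows C3-Br8 at 2.72 Å at the transition state. The guess of 2.55 Å for C3-Br8 was 0.17 Å too short.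

How far have the two bonds changed at the transition state? The charges and the Wiberg bond orders were computed with GFN2-xTB. The calculation finds N5-C3 with a bond order of 0.60 in the transition structure and C3-Br8 with a bond order of 0.17. The three reacting atoms make an angle N5-C3-Br8 of 167° at the saddle.

Now the charges on the two partners. The substrate has given up charge at the saddle point, and the fluorobenzyl bromide has taken up charge at the saddle point.

How high is the step? The climb comes out as a barrier that comes to 28.3 kcal/mol. The blind guess of 18.0 kcal/mol for the barrier proved 10.3 kcal/mol too low. The path began from one starting conformer. The potential was trained to match ωB97M-V/def2-TZVPD.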